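`C=C/[CH:5]=[CH:8]\[CH:2]=[CH:7]/[CH2:6]OC(F)(F)F>>C=C[CH2:5]/[CH:8]=[CH:2]\[CH:7]=[CH:6]\OC(F)(F)F`

`C=C/[CH:5]=[CH:8]\[CH:2]=[CH:7]/[CH2:6]C(F)(F)F>>C=C[CH2:5]/[CH:8]=[CH:2]\[CH:7]=[CH:6]\C(F)(F)F`

The pair shown is made of two reactions of a single class: from left to right as drawn, a [1,5]-sigmatropic hydrogen shift each time.

Both reactions share one carbon skeleton: an open chain of seven carbon atoms in which a terminal vinyl unit is bonded to C5, and C5, C8, C2, C7 and C6 follow one another in that sequence. The left-hand side of each reaction is a triene whose saturated chain carbon is C6, which carries H6, a second hydrogen atom and the varied group. The right-hand side of each reaction is also a triene, with C5 as its saturated carbon, carrying H6 and a second hydrogen atom. The bond changes are identical in the two reactions. H6-C5 forms and H6-C6 breaks. C6-C7 rises to a double bond, and C2-C8 rises to a double bond. C7-C2 drops to a single bond, and C8-C5 drops to a single bond. The one group changed is the substituent on C6: the trifluoromethoxy member has a trifluoromethoxy group, attached through its oxygen atom, and the trifluoromethyl member has a trifluoromethyl group, attached through its carbon atom. On each side of both reactions this group stands directly on C6, an atom whose bonds change. On the right-hand side, C8, C2 and C7 lie between C6 and the carbon holding H6.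

A difference of 1.0 kcal/mol or less is too close to call; above that, the lower reaction energy is the more negative or less positive one; either member's reaction energy is a difference between the reactant and the product, each at its lowest located minimum: right-hand side less left-hand side; only the level changes; the reaction energies stay electronic and in the gas phase; the four numbers rest on the structures optimised at B3LYP-D3(BJ)/def2-SVP.

At B3LYP-D3(BJ)/def2-SVP, 5.2 kcal/mol is computed as the reaction energy of the trifluoromethoxy member, 7.8 kcal/mol as that of the trifluoromethyl member; the trifluoromethoxy member's reaction energy is the lower of the two, by 2.6 kcal/mol.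

At B3LYP-D3(BJ)/def2-TZVP the trifluoromethoxy member shows a reaction energy of 5.1 kcal/mol, the trifluoromethyl member one of 7.1 kcal/mol; the difference comes to 2.0 kcal/mol, and the lower value belongs to the trifluoromethoxy member.

The difference, the trifluoromethyl member's reaction energy less the trifluoromethoxy member's, is itself a reaction energy: that of a formal exchange, the trifluoromethyl member's reaction run forwards and the trifluoromethoxy member's run backwards.

The trifluoromethoxy member's reaction energy shifts by -0.1 kcal/mol between B3LYP-D3(BJ)/def2-SVP and B3LYP-D3(BJ)/def2-TZVP; the trifluoromethyl member's shifts by -0.7 kcal/mol; the difference was +2.6 kcal/mol and becomes +2.0 kcal/mol: a change of 0.6 kcal/mol.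

Within the class (146 counted pairs from 105 reactions), a pair's difference changes by a median of 0.3 kcal/mol, against 0.4 kcal/mol for a reaction energy alone, both as sizes; in eight pairs out of ten the change is 0.6 kcal/mol or less; for the 81 pairs that can be ranked at B3LYP-D3(BJ)/def2-SVP, the ranking at B3LYP-D3(BJ)/def2-TZVP is the same in 66, reversed in none and too close to call in 15; this pair is part of that count.

In the case of one more pair from this class, no correction is applied: the difference at B3LYP-D3(BJ)/def2-SVP is taken over at B3LYP-D3(BJ)/def2-TZVP, and eight times out of ten that misses by 0.6 kcal/mol or less; the ranking is kept in 66 of 81 ranked pairs; one reaction energy alone shifts by 0.4 kcal/mol in the median, more than the 0.3 kcal/mol of a difference but short of double; the counts compare one setting with the other and give no verdict on either level.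

Held against that rule, this pair's difference changes by 0.6 kcal/mol, within the rule's 0.6 kcal/mol; and the trifluoromethoxy member keeps the lower reaction energy from B3LYP-D3(BJ)/def2-SVP to B3LYP-D3(BJ)/def2-TZVP.

How often such an estimate holds was counted on some computed cases of the class; for further cases it may hold less often.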